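Start with the drawing, `C[N:1](C[CH:6]=[O:2])[CH3:5]>>C[N:1]1C[C@H:6]1[O:2][CH3:5]`: N1 is an amine nitrogen carrying two methyl groups, the labelled C5 and an unlabelled one, plus a methylene carbon, and that methylene links N1 to C6, the aldehyde carbon, which bears one hydrogen and is double-bonded to O2. A class here gathers steps in which the same bonds change; in this step a carbon-nitrogen bond forms, a carbon-oxygen bond forms, a carbon-nitrogen bond breaks and a carbon-oxygen double bond becomes a single bond; its fellow members are steps that start from one molecule, from two public data sets, recomputed here. The class takes in which changing bonds share an atom and leaves out all else in a structure; in size the members go up to 9 non-hydrogen atoms. The reactant is a single open-chain molecule, an amino aldehyde with no ring and no formal charge. Counting along the chain, O2 lies three bonds from N1 and four from C5. C5 is the methyl carbon that changes partners: N1-C5 breaks and C5-O2 forms. At the other end of the chain, N1-C6 forms, and C6-O2 drops to a single bond. At the saddle point, N1, C5, O2 and C6 form a ring of four atoms. The product has one new ring, an aziridine of three atoms: N1, the methylene carbon and C6. N1 now bears the unlabelled methyl group and two ring bonds; C6 bears a hydrogen, two ring bonds and O2, which carries C5 as a methoxy group. The two barriers told here count from the minimum at the reactant end of the path; in this class one molecule passes through the saddle point; all at B3LYP-D3(BJ)/def2-SVP in the gas phase, the geometries and harmonic frequencies too. The zero-point energy is the vibrational energy left at absolute zero; the saddle point's share less the starting point's is added to the electronic barrier. This step's barrier is 90.6 kcal/mol in electronic energy and 88.7 kcal/mol with zero-point energy: a correction of -1.9 kcal/mol. Counted over 104 of the class's steps, the correction has a median of -1.8 kcal/mol; the middle four fifths reach from -3.2 kcal/mol to -0.8 kcal/mol; the step told here lies inside that range. Taking 1.8 kcal/mol off the electronic barrier of each of these steps gave the one with zero-point energy to within 1.4 kcal/mol in at least four cases in five: the margin to keep. What the median correction gives here, 88.8 kcal/mol, misses the computed 88.7 kcal/mol by 0.1 kcal/mol: inside the margin.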